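A: In `CO[C@H:8]([CH:2]=[CH2:5])[CH2:1][C:4](F)=[CH2:3]>>CO/[CH:8]=[CH:2]/[CH2:5][CH2:3][C:4](F)=[CH2:1]`, C5-C3 forms and C8-C1 breaks. The step drawn here, read from left to right, is a Cope rearrangement.
B: Which other bonds change in the drawing?
A: C2-C8 rises to a double bond, and C1-C4 rises to a double bond. C5-C2 drops to a single bond, and C4-C3 drops to a single bond. C8 carries the methoxy group and C4 carries the fluorine. At the transition state the reacting atoms form a ring of six atoms, in a chair.
B: How high is that saddle point? And when we say "the barrier", which kind of energy do we mean, and counted from where?
A: A convention to begin with: unless something else is named, an energy here is an electronic energy at ωB97M-V/def2-TZVP on geometries from B3LYP-D3(BJ)/def2-SVP in the gas phase and a barrier is counted from the reactant at its lowest located minimum. On that footing, the calculation finds a 38.9 kcal/mol barrier in electronic energy above the reactant at its lowest located minimum at ωB97M-V/def2-TZVP//B3LYP-D3(BJ)/def2-SVP in the gas phase.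
B: What happens once zero-point energy comes in?
A: That count gives a 38.2 kcal/mol barrier in electronic energy with zero-point energy above the reactant at its lowest located minimum at ωB97M-V/def2-TZVP//B3LYP-D3(BJ)/def2-SVP in the gas phase.
B: And enthalpy?
A: Here we have a 37.5 kcal/mol barrier in enthalpy above the reactant at its lowest located minimum at ωB97M-V/def2-TZVP//B3LYP-D3(BJ)/def2-SVP in the gas phase.
B: Free energy next?
A: The harmonic treatment yields a 40.0 kcal/mol barrier in free energy (harmonic, 1 atm) above the reactant at its lowest located minimum at ωB97M-V/def2-TZVP//B3LYP-D3(BJ)/def2-SVP in the gas phase.
B: Does every soft vibration count as a harmonic oscillator there? What does the alternative do?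
A: The treatment after Grimme gives each vibration an entropy between that of a harmonic oscillator and that of a free rotor, closer to the rotor the softer the vibration, while zero-point energy and enthalpy stay harmonic. With it, the calculation arrives at a 39.2 kcal/mol barrier in free energy (low modes after Grimme, 1 atm) above the reactant at its lowest located minimum at ωB97M-V/def2-TZVP//B3LYP-D3(BJ)/def2-SVP in the gas phase.
B: What about the standard state?
A: For the harmonic treatment, the other standard state gives a 40.0 kcal/mol barrier in free energy (harmonic, 1 M) above the reactant at its lowest located minimum at ωB97M-V/def2-TZVP//B3LYP-D3(BJ)/def2-SVP in the gas phase. For the treatment after Grimme, the corresponding entry is a 39.2 kcal/mol barrier in free energy (low modes after Grimme, 1 M) above the reactant at its lowest located minimum at ωB97M-V/def2-TZVP//B3LYP-D3(BJ)/def2-SVP in the gas phase.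
B: Is the lowest minimum of the reactant the place every count starts from?
A: The minimum at the reactant end of the path is a starting point of its own, and from there the calculation places a 35.2 kcal/mol barrier in electronic energy above the minimum at the reactant end of the path at ωB97M-V/def2-TZVP//B3LYP-D3(BJ)/def2-SVP in the gas phase.
B: Where does the step lead?
A: It has a -8.6 kcal/mol reaction energy in electronic energy between the minima at the two ends of the path at B3LYP-D3(BJ)/def2-SVP in the gas phase. It also has a -7.1 kcal/mol reaction energy in electronic energy between the minima at the two ends of the path at ωB97M-V/def2-TZVP//B3LYP-D3(BJ)/def2-SVP in the gas phase.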